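Take this reaction and look at what sits on the reacting atoms: `C(Nc1ncnc2c1nc(n2C)-n1nccn1)(=O)c1ccc(-[c:9]2[n:6][n:8][c:3](C)[n:4][n:7]2)cc1.[CH2:11]=[CH:5]OC>>[N:8]1[C@:3]2(C)[N:4]=[N:7][C@@:9]([CH2:11][C@@H:5]2OC)([N:6]=1)c1ccc(cc1)C(=O)Nc1ncnc2n(c(nc12)-n1nccn1)C`. In the substrate, C3 carries a methyl group and C9 carries the aryl ring with its amide. C3 is flanked by N4 and N8, and C9 by N7 and N6. In the methyl vinyl ether, C5 carries the methoxy group and C11 is the bare methylene end.

Which bonds have to change? C9-C11 forms and C3-C5 forms, so a bridge of two carbons joins C3 and C9. In the product, C11-C5 drops to a single bond. N4-N7 and N6-N8 each rise to a double bond, and the four ring bonds to C3 and C9 drop to single bonds. Read left to right, the step is a cycloaddition of an alkene to a tetrazine, as far as the bicycle that still holds nitrogen.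

What would you expect before any number? The forecaster was given the drawings, the changing bonds, the method and what was asked, but no number. The forecaster reasoned that the methoxy group would push density onto C11. It expected C11 to be the more nucleophilic end and to bond to C9. The forecaster reasoned that the aryl ring on C9 would make that carbon a good electrophilic site. The forecaster expected the methyl group on C3 to discourage early bonding at that carbon. It therefore guessed a short C9-C11 and a much longer C3-C5 at the transition state.

And the height of the barrier? The forecaster reasoned that the methyl group would slightly deactivate the ring. It expected the ether to bind on the flat ring system, and that binding should add to the apparent barrier. A neural network potential named OrbMol v2 yielded both energies and geometries. The potential approximates ωB97M-V with def2-TZVPD. Geometries and energies both include a correction from a small network taught on like steps at the potential's target DFT level.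

Now look at the calculation. The saddle point shows C9-C11 of length 2.00 Å and C3-C5 at 2.20 Å. The forecast of 2.07 Å for C9-C11 turned out 0.07 Å too long. Now C3-C5. The forecast of 2.45 Å for C3-C5 ended up 0.25 Å too long. For comparison, the new bonds show C9-C11 at 1.55 Å in the path's last minimum and C3-C5 measuring 1.56 Å at the product end of the path.

Wiberg bond orders and charges were taken from GFN2-xTB. How far have the bonds changed at the saddle point? The two forming bonds carry a C9-C11 bond order of 0.41 at the transition state and a C3-C5 bond order of 0.26. The carbon-carbon bond of the ether has a C11-C5 bond order of 1.43. Inside the ring you read an N4-N7 bond order of 1.56 and an N6-N8 bond order of 1.54. The bonds to C3 show a C3-N4 bond order of 1.24 and a C3-N8 bond order of 1.24. The bonds to C9 show an N7-C9 bond order of 1.17 and a C9-N6 bond order of 1.19.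

So how high is the climb? Energies are gas-phase electronic energy, counted from the complex of the two partners. The step needs a 22.1 kcal/mol barrier. The blind forecast of 16.0 kcal/mol for the barrier proved 6.1 kcal/mol too low. The start is one located arrangement of the partners, in one conformer, which need not be the lowest.

And what is the balance of the whole step? The calculation returns a reaction energy that comes to -10.3 kcal/mol, from one end of the path to the other.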